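The reactant end of the path holds two molecules, `[BH3-][NH2+]C1CC1` and `O=Cc1ccccc1Cl`. With labels on the reacting atoms, the step is drawn as `C1CC1[NH2+:7][BH3-:5].Clc1ccccc1[CH:4]=[O:6]>>C1CC1[NH:7][BH2:5].Clc1ccccc1[CH2:4][OH:6]`. The step drawn here, read from left to right, is a transfer of two hydrogens from an amine borane to a carbonyl group. In the amine borane, N7 is bonded to a three-membered carbon ring, to B5 and to two hydrogens, among them H7. N7 bears a formal positive charge and B5 a formal negative one, and B5 holds three hydrogens, among them H5. In the carbonyl compound, C4 is double-bonded to O6, carries one hydrogen and is attached to a benzene ring whose neighbouring ring carbon bears a chlorine atom.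

Comparing the two sides of the drawing, two bonds must form, H7-O6 and H5-C4, and two must break, H7-N7 and B5-H5. H7 thus passes from N7 to O6, and H5 passes from B5 to C4, while C4-O6 drops to a single bond. Both hydrogens leave one bonded pair of atoms, N7 and B5, and arrive at another, C4 and O6. On the right of the drawing, N7 and B5 carry no formal charge, N7 keeps one hydrogen and B5 keeps two. C4 now holds two hydrogens, and O6 holds one.

Throughout, unless something else is named, an energy here is an electronic energy at B3LYP-D3(BJ)/def2-SVP in the gas phase and a barrier is counted from the complex of the two partners. Likewise, bond orders are Wiberg bond orders in the IAO basis. The atoms to watch are H7 and H5. In the calculation, once 1% of the stretch of the path in which the bonds change lies behind, the electronic energy at B3LYP-D3(BJ)/def2-SVP in the gas phase has come to 3.7 kcal/mol above the complex of the two partners; H7-O6 measures 1.74 Å (bond order 0.08), H5-C4 measures 2.05 Å (0.06), H7-N7 measures 1.04 Å (0.81), B5-H5 measures 1.23 Å (0.89).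

Where does the transition state lie? The transition state comes at 43% of the stretch of the path in which the bonds change. The climb to it comes out as a barrier that comes to 9.2 kcal/mol in electronic energy above the complex of the two partners at B3LYP-D3(BJ)/def2-SVP in the gas phase. Beside it stands a barrier that comes to 12.7 kcal/mol in electronic energy above the complex of the two partners at ωB97M-V/def2-TZVP//B3LYP-D3(BJ)/def2-SVP in the gas phase. How far have the four bonds come at that point? At the transition state the four forming and breaking bonds stand, on average, at 37% of their change in bond order; under 40% counts as early and over 60% as late, so it is early; the per cent of the stretch measures something else, the place on the way. Which of the two transfers has come further there? At the transition state, H5-C4 is further along than H7-O6, and B5-H5 is further along than H7-N7 at the transition state. Do H7-O6 and H7-N7 change together or one after the other? Along the path H7-O6 and H7-N7 change together. Along the path the bonds change in one stage.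

The next look goes to H7 and H5 and their four bonds. Then, once 50% of the stretch of the path in which the bonds change lies behind, the electronic energy at B3LYP-D3(BJ)/def2-SVP in the gas phase has come to 7.9 kcal/mol above the complex of the two partners; H7-O6 measures 1.26 Å (bond order 0.41), H5-C4 measures 1.27 Å (0.57), H7-N7 measures 1.25 Å (0.48), B5-H5 measures 1.46 Å (0.36). The path goes on beyond the point at 50% of that stretch: the energy there is still 25.1 kcal/mol above the minimum at the product end of the path. The step has a reaction energy that comes to -17.2 kcal/mol in electronic energy between the minima at the two ends of the path at B3LYP-D3(BJ)/def2-SVP in the gas phase.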